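In `C[C:5]#[N+:8][CH-:9][C:2](C1CCCC1)=[CH2:1]>>C[C:5]1=[N:8][CH:9]=[C:2](C2CCCC2)[CH2:1]1`, a methyl group sits on C5, a cyclopentyl group sits on C2, and C1 is the methylene end of the vinyl unit that contains C2. As drawn, from left to right, this step is a 1,5-electrocyclisation of a C-vinyl nitrile ylide. The reactant, `[CH2:1]=[C:2]([CH-:9][N+:8]#[C:5]C)C1CCCC1`, is neutral overall and carries two formal charges, a positive one on N8 and a negative one on C9; its reacting chain runs from C5 through N8, C9 and C2 to C1, with a carbon-nitrogen triple bond at one end and a carbon-carbon double bond at the other. The product, `C[C:5]1=[N:8][CH:9]=[C:2](C2CCCC2)[CH2:1]1`, is a five-membered ring with one nitrogen and no formal charge. New on the product side is the bond C5-C1, which joins the two ends of the chain. Of the two atoms it links, C5 has no hydrogen on it and C1 has two. No bond of the reactant is gone as drawn. C5-N8 drops to a double bond, C2-C1 drops to a single bond, and C9-C2 rises to a double bond. Both reaction energies are differences between the reactant and the product, each at its lowest located minimum, product side less reactant side; geometries, harmonic frequencies and energies are all computed at B3LYP-D3(BJ)/def2-SVP in the gas phase; in this class one molecule becomes another; free energies are for ideal gases at 298.15 K, each species at 1 atm. A correction of +2.1 kcal/mol leads from this step's reaction energy of -41.0 kcal/mol in electronic energy to -38.9 kcal/mol in free energy. +1.1 kcal/mol is the entropy term by itself: with the count of molecules unchanged, translation carries over and rotation nearly so; the remaining +1.0 kcal/mol of the correction comes from zero-point energy and thermal enthalpy. Across all classes, over 14,077 computed steps in which one molecule becomes another (none larger than 26 non-hydrogen atoms), 0.0 kcal/mol is the median correction, and from -1.7 kcal/mol to +2.8 kcal/mol lie four in five; where no class is known, nothing is added to the electronic reaction energy; keep a margin of 2.8 kcal/mol. In this class by itself 99 steps are counted: a median correction of +3.4 kcal/mol, with four in five from +2.6 kcal/mol to +4.0 kcal/mol; this step lies under that range. The finer rule puts the reaction energy in free energy of a further step of the class at its electronic reaction energy plus 3.4 kcal/mol, margin 0.8 kcal/mol (how far that range reaches from its median); what the margin covers is the correction's spread, not the error of a reaction energy. Worked on this step, the rule by the count of molecules keeps -41.0 kcal/mol; computed: -38.9 kcal/mol; 2.1 kcal/mol apart, inside the count's margin of 2.8 kcal/mol. With the class's median instead, -41.0 kcal/mol plus 3.4 kcal/mol makes -37.6 kcal/mol, 1.3 kcal/mol away from the computed -38.9 kcal/mol, outside the class's margin of 0.8 kcal/mol; of the two the class's rule lands nearer. With the geometries unchanged, a better level, ωB97M-V/def2-TZVP, gives this step an electronic reaction energy of -49.9 kcal/mol.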